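Notes to self on the ethyl shift in `CCC(=O)C(N)=C=N`, which gives `[H]/N=C(\CC)C(N)=C=O`. Labelled, the reaction is `C[CH2:3][C:9](=[O:7])[C:5](N)=[C:2]=N>>[H]/N=[C:2](/[C:5](N)=[C:9]=[O:7])[CH2:3]C`.

What sits where, as drawn. C3 is the methylene carbon of the ethyl group and carries a methyl group. C9 is the ketone carbon, double-bonded to O7. C9 is joined to C5, which bears the amino group. C5 is double-bonded to C2, and C2 is in turn double-bonded to a nitrogen that carries one hydrogen. In the product the ethyl group sits on C2, which has become an imine carbon, and C9 is now cumulated between C5 and O7. The amino group stays on C5 on both sides of the arrow.

The bookkeeping is short. C3-C2 forms. C3-C9 breaks. C9-C5 rises to a double bond. C5-C2 drops to a single bond. At the transition state C3, C9, C5 and C2 make up a four-membered ring, and O7 lies outside it.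

Now what one would expect from the structures alone. The forecaster pictured a bridged arrangement with C3 partly bonded to both C9 and C2. The forecaster reasoned that a saturated carbon has no lone pair or pi system for holding two partners at once, so the barrier should be large. It thought the amino group on C5 and the ketenimine carbon C2 would help somewhat, so the barrier should come out below that of a bare alkyl shift. The forecaster judged the product to be the less comfortable pair of functional groups, so the transition state was expected to be late. It reasoned that the old bond would have to stretch before the new one picks up, so C3-C9 was expected to change before C3-C2. The forecaster expected a single bridged saddle point, with the path running in one stage.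

Conventions before any numbers: barriers are counted from the minimum at the reactant end of the path; unless something else is named they are given in electronic energy, in the gas phase, at B3LYP-D3(BJ)/def2-SVP. Also, bond orders are Wiberg bond orders in the IAO basis and charges are IAO charges.

Walking the path from the reactant end, the thing to watch is C3 and its two partners. 5% into the stretch of the path in which the bonds change, the electronic energy at B3LYP-D3(BJ)/def2-SVP in the gas phase stands at 24.6 kcal/mol above the minimum at the reactant end of the path; C3-C2 is 2.38 Å long (bond order 0.03), C3-C9 is 1.67 Å long (0.88).

Where is the top? In the calculation, the transition state lies at 50% of the stretch of the path in which the bonds change. With regard to its position, the blind forecast that the transition state would be late does not hold: judged by how far the bond changes have come, the transition state is central. The climb to it comes out as a 55.0 kcal/mol barrier in electronic energy above the minimum at the reactant end of the path at B3LYP-D3(BJ)/def2-SVP in the gas phase. A single-point check on the same geometry has a 57.8 kcal/mol barrier in electronic energy above the minimum at the reactant end of the path at ωB97M-V/def2-TZVP//B3LYP-D3(BJ)/def2-SVP in the gas phase. On the height, the blind forecast of 45.0 kcal/mol for the barrier in electronic energy above the minimum at the reactant end of the path at B3LYP-D3(BJ)/def2-SVP in the gas phase was 10.0 kcal/mol too low.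

How do the two bonds at C3 share the stretch? C3-C9 reaches half of its change at 45% of the stretch of the path in which the bonds change, and C3-C2 reaches half of its change at 56% of that stretch. Concerning the sequence, the blind forecast that C3-C9 would change before C3-C2 along the path has the numbers leaning in its favour: they put C3-C9 ahead, though not by enough on every measure for a firm call. The forecast that the path would run in one stage holds: along the path the bonds change in one stage.

Finally, the same two distances on the product side, where C3 should be looked at against C2. 95% into the stretch of the path in which the bonds change, the electronic energy at B3LYP-D3(BJ)/def2-SVP in the gas phase stands at 25.3 kcal/mol above the minimum at the reactant end of the path; C3-C2 is 1.68 Å long (bond order 0.90), C3-C9 is 2.32 Å long (0.05).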